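`CCC[C@H]1C[C@H:4]2[CH:7]=[N:6][C@:9]1(C)[N:3]=[N:1]2`

Let me start with the bonds. C9-N3 has to break. N1-C4 has to break. No pair of atoms that was apart gets joined. C9-N6 rises to a double bond. C4-C7 rises to a double bond. C7-N6 drops to a single bond. N3-N1 rises to a triple bond. N1 and N3 leave as `[N:1]#[N:3]`, and `CCC[C@H]1C[C@H:4]2[CH:7]=[N:6][C@:9]1(C)[N:3]=[N:1]2` turns into `CCC[C@H]1CC=CN=C1C`.

I read the starting bicycle once more. C4 and C9 are the bridgeheads. Three bridges join them: N1 and N3 in one, C7 and N6 in another, and a methylene with the propyl-bearing carbon in the third. C9 holds the methyl group. C4 holds one hydrogen, as does C7. Both breaking bonds end at a bridgehead. Once the nitrogen bridge leaves, one six-membered ring remains. N6 stays bonded to both C7 and C9.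

Now the geometries. I take the saddle point and the minima on both sides as optimised at B3LYP-D3(BJ)/def2-SVP. Each of the other three levels is a single point on those geometries. The level is B3LYP-D3(BJ)/def2-SVP in the gas phase and the energies are given in electronic energy, unless something else is named; a barrier is counted from the reactant at its lowest located minimum.

What does each other level do to this barrier? How high does the barrier stand at each one? And what becomes of the reaction energy?

I start with the shifts, one level at a time. Going from B3LYP-D3(BJ)/def2-SVP to M06-2X/6-31G(d)//B3LYP-D3(BJ)/def2-SVP, in electronic energy in the gas phase, raises the barrier, counted from the reactant at its lowest located minimum, by 3.0 kcal/mol. I move on to the second level. Going from B3LYP-D3(BJ)/def2-SVP to PBE0-D3(BJ)/def2-TZVP//B3LYP-D3(BJ)/def2-SVP, in electronic energy in the gas phase, raises the barrier, counted from the reactant at its lowest located minimum, by 3.2 kcal/mol. I take the third level now. Going from B3LYP-D3(BJ)/def2-SVP to ωB97X-D/6-311+G(d,p)//B3LYP-D3(BJ)/def2-SVP, in electronic energy in the gas phase, raises the barrier, counted from the reactant at its lowest located minimum, by 4.0 kcal/mol.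

Now the barriers themselves, in the same order, with the geometry's own level at the head. On the geometries optimised at B3LYP-D3(BJ)/def2-SVP, the saddle point's and those of the minima on both sides, the barrier in electronic energy above the reactant at its lowest located minimum in the gas phase comes to 6.9 kcal/mol at B3LYP-D3(BJ)/def2-SVP, 9.9 kcal/mol at M06-2X/6-31G(d), 10.1 kcal/mol at PBE0-D3(BJ)/def2-TZVP and 10.9 kcal/mol at ωB97X-D/6-311+G(d,p).

Now I turn to the whole step, from the bicycle to the two products. I keep the same order of levels. The loss of dinitrogen carries a reaction energy in electronic energy between the separate, relaxed molecules of the two sides at B3LYP-D3(BJ)/def2-SVP in the gas phase that comes to -31.3 kcal/mol. The first single point gives a reaction energy in electronic energy between the separate, relaxed molecules of the two sides at M06-2X/6-31G(d)//B3LYP-D3(BJ)/def2-SVP in the gas phase that comes to -29.9 kcal/mol. Next comes a reaction energy in electronic energy between the separate, relaxed molecules of the two sides at PBE0-D3(BJ)/def2-TZVP//B3LYP-D3(BJ)/def2-SVP in the gas phase that comes to -27.4 kcal/mol. The last of the four is a reaction energy in electronic energy between the separate, relaxed molecules of the two sides at ωB97X-D/6-311+G(d,p)//B3LYP-D3(BJ)/def2-SVP in the gas phase that comes to -33.1 kcal/mol.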